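`C[C:7](=O)[C@:5]1(C)[CH:2]=[CH:1][C:8](CC#N)=[CH:6]1`

The ring carbon C5 in `C[C:7](=O)[C@:5]1(C)[CH:2]=[CH:1][C:8](CC#N)=[CH:6]1` is quaternary: it bears a methyl group and the acetyl group, whose carbonyl carbon is C7. Next to C5 stands C6, a ring carbon with one hydrogen, joined by a double bond to C8, and C8 bears the cyanomethyl group. On the other side of C5 lies C2, joined by a double bond to C1. The molecule holds a ring of five carbon atoms. On the right of the arrow stands `C[C:7](=O)[C@@H:6]1[C:5](C)=[CH:2][CH:1]=[C:8]1CC#N`, with the acetyl group on C6, which carries the hydrogen, and the methyl group on C5.

Set side by side, the two structures say which bonds change. C7-C6 forms and C7-C5 breaks. C5-C2 rises to a double bond and C8-C1 rises to a double bond. C6-C8 drops to a single bond and C1-C2 drops to a single bond.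

The step drawn here, read from left to right, is a [1,5]-sigmatropic shift of an acyl group around a cyclopentadiene ring.

The forecaster reasoned that an acyl group should be among the most mobile migrating groups. It argued that the electron-poor carbonyl carbon could accept density from the diene in a bridged transition state, which should keep the barrier below what an alkyl group would need. The forecaster pictured C7 with partial bonds to both C5 and C6 at the saddle point. It concluded that breaking C7-C5 and making C7-C6 should proceed together, and that the path should run in a single concerted stage. The forecaster thought the product diene more substituted, so the step should be mildly downhill. It inferred that such a shift should have a central transition state, roughly midway between the two ends.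

Energies and bond orders come next. The level is B3LYP-D3(BJ)/def2-SVP in the gas phase and the energies are given in electronic energy, unless something else is named; a barrier is counted from the minimum at the reactant end of the path. By bond order is meant the Wiberg bond order in the IAO basis, by charge the IAO charge.

Where does C7 stand between C5 and C6 at the start of the stretch? At 2% of the stretch of the path in which the bonds change the electronic energy at B3LYP-D3(BJ)/def2-SVP in the gas phase is 5.1 kcal/mol above the minimum at the reactant end of the path, with C7-C6 at 2.29 Å (bond order 0.07), C7-C5 at 1.60 Å (0.84).

Where do C7-C6 and C7-C5 stand further along? At 51% of that stretch the energy is 17.1 kcal/mol, with C7-C6 at 2.01 Å (bond order 0.30), C7-C5 at 1.89 Å (0.50). At 51% of that stretch the path is not yet at its end: the energy there lies 20.6 kcal/mol above the minimum at the product end of the path. The step comes with a -3.5 kcal/mol reaction energy in electronic energy between the minima at the two ends of the path at B3LYP-D3(BJ)/def2-SVP in the gas phase.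

Where does the transition state lie? The transition state comes at 56% of the stretch of the path in which the bonds change. The blind forecast that the transition state would be central holds: the two forming and breaking bonds have made 48% of their change in bond order at the transition state, on average: by that measure (under 40% early, over 60% late) it is central; where it lies on the way, in per cent of the stretch, is another measure.

How high is the transition state? The calculation gives a barrier in electronic energy above the minimum at the reactant end of the path at ωB97M-V/def2-TZVP//B3LYP-D3(BJ)/def2-SVP in the gas phase that comes to 21.2 kcal/mol. Beside it stands a barrier in electronic energy above the minimum at the reactant end of the path at B3LYP-D3(BJ)/def2-SVP in the gas phase that comes to 17.7 kcal/mol. The blind forecast of 24.0 kcal/mol for the barrier in electronic energy above the minimum at the reactant end of the path at B3LYP-D3(BJ)/def2-SVP in the gas phase was 6.3 kcal/mol too high.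

What shape does the path take? The blind forecast that the path would run in one stage holds: along the path the bonds change in one stage.

C7-C6 reaches half of its change at 60% of the stretch of the path in which the bonds change. C7-C5 reaches half of its change at 53% of that stretch. Turning to the sequence: the blind forecast that the two bonds would change together along the path has the numbers leaning against it: they put the breaking of C7-C5 ahead, though not by enough on every measure for a firm call.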